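Note to self: one saddle point, several barriers. Structures first: `COc1cccc(/[CH:4]=[N+:2](/C)[O-:6])c1.C[C:1]#[CH:3]>>COc1cccc([C@@H:4]2[N:2](C)[O:6][CH:3]=[C:1]2C)c1`. C4 carries one hydrogen and the aryl ring, whose methoxy group stands meta to the point of attachment. Next to C4 sits N2, which carries a methyl group and O6; the formal plus charge is on N2 and the formal minus charge on O6. On the other partner, C1 carries a methyl group and C3 a hydrogen, and a triple bond joins them. Two bonds form: C4-C1 and O6-C3. C4-N2 drops to a single bond. C1-C3, triple on the left, is double on the right. The product is a ring of five atoms: one nitrogen, one oxygen and three carbons.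

The step drawn here, read from left to right, is a 1,3-dipolar cycloaddition of a nitrone to an alkyne.

How high is the climb to the saddle point? How far does that height move when the kind of energy changes? How far does it move when the level changes on the same geometries? And where does the step end?

For a baseline, the level is ωB97M-V/def2-TZVP//B3LYP-D3(BJ)/def2-SVP in the gas phase, the energies are given in electronic energy and a barrier is counted from the separated molecules, unless something else is named. On that convention the climb comes out as an 18.8 kcal/mol barrier at ωB97M-V/def2-TZVP//B3LYP-D3(BJ)/def2-SVP in the gas phase, in electronic energy, above the separated molecules.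

Now go through the kinds of energy, one at a time. Zero-point energy comes in next, and the step shows a 19.9 kcal/mol barrier at ωB97M-V/def2-TZVP//B3LYP-D3(BJ)/def2-SVP in the gas phase, in electronic energy with zero-point energy, above the separated molecules. Enthalpy is the following stop, with a 19.3 kcal/mol barrier at ωB97M-V/def2-TZVP//B3LYP-D3(BJ)/def2-SVP in the gas phase, in enthalpy, above the separated molecules. Moving on to free energy, the calculation arrives at a 31.5 kcal/mol barrier at ωB97M-V/def2-TZVP//B3LYP-D3(BJ)/def2-SVP in the gas phase, in free energy (harmonic, 1 atm), above the separated molecules. Changing the treatment of the low modes leads to a 32.0 kcal/mol barrier at ωB97M-V/def2-TZVP//B3LYP-D3(BJ)/def2-SVP in the gas phase, in free energy (low modes after Grimme, 1 atm), above the separated molecules.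

The last thing to vary is the standard state. The standard state of a free energy for dissolved species is a fixed reference concentration that every species is taken to have. Changing to that reference gives a 29.6 kcal/mol barrier at ωB97M-V/def2-TZVP//B3LYP-D3(BJ)/def2-SVP in the gas phase, in free energy (harmonic, 1 M), above the separated molecules. With both the low-mode treatment and that reference in place, the step has a 30.1 kcal/mol barrier at ωB97M-V/def2-TZVP//B3LYP-D3(BJ)/def2-SVP in the gas phase, in free energy (low modes after Grimme, 1 M), above the separated molecules.

Back to electronic energy, and now the level is what changes, with the structures held fixed. Level after level on the same structures (the saddle point and the minima on both sides, from B3LYP-D3(BJ)/def2-SVP), the barrier in electronic energy above the separated molecules in the gas phase reads 14.7 kcal/mol at B3LYP-D3(BJ)/def2-SVP, 21.8 kcal/mol at B3LYP/6-31G(d), 18.7 kcal/mol at M06-2X/6-311+G(d,p), 20.5 kcal/mol at M06-2X/def2-TZVP and 18.8 kcal/mol at ωB97M-V/def2-TZVP.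

Each of these levels can also be set against the level of the geometry. First, in electronic energy in the gas phase, the change from B3LYP-D3(BJ)/def2-SVP to B3LYP/6-31G(d)//B3LYP-D3(BJ)/def2-SVP raises the barrier, counted from the separated molecules, by 7.1 kcal/mol. Next, in electronic energy in the gas phase, the change from B3LYP-D3(BJ)/def2-SVP to M06-2X/6-311+G(d,p)//B3LYP-D3(BJ)/def2-SVP raises the barrier, counted from the separated molecules, by 4.0 kcal/mol. Then, in electronic energy in the gas phase, the change from B3LYP-D3(BJ)/def2-SVP to M06-2X/def2-TZVP//B3LYP-D3(BJ)/def2-SVP raises the barrier, counted from the separated molecules, by 5.8 kcal/mol.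

Last, the end of the path. The step shows a reaction energy of -36.8 kcal/mol at B3LYP-D3(BJ)/def2-SVP in the gas phase, in electronic energy, between the minima at the two ends of the path. The step also has a reaction energy of -40.4 kcal/mol at ωB97M-V/def2-TZVP//B3LYP-D3(BJ)/def2-SVP in the gas phase, in electronic energy, between the minima at the two ends of the path.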